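`c1coc([C:3](=[O:2])[SiH3:5])n1>>c1coc([C:3][O:2][SiH3:5])n1`

`COC(OC)[C:3](=[O:2])[SiH3:5]>>COC(OC)[C:3][O:2][SiH3:5]`

The pair shown is made of two reactions of a single class: from left to right as drawn, a 1,2-shift of silicon from carbon to oxygen in an acylsilane each time.

Both the oxazol-2-yl member and the dimethoxymethyl member share one reacting core of three labelled atoms: C3, O2 and Si5. On the left-hand side of each, C3 is doubly bonded to O2 and singly bonded to Si5, which carries three hydrogens. On the right-hand side of each, Si5 stands on O2, and C3 has two neighbours: O2 and the varied group. The new bond is Si5-O2; Si5-C3 is lost, and C3-O2 drops to a single bond. The one group changed is the substituent on C3. In the oxazol-2-yl member it is a five-membered ring holding one nitrogen and one oxygen, joined to C3 through the ring carbon between those two atoms. In the dimethoxymethyl member it is a carbon bearing two methoxy groups and one hydrogen. On both sides of both reactions this group sits directly on C3, an atom whose bonds change.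

Lower means more negative or less positive, and a lower member is named only where the two differ by more than 1.0 kcal/mol; the same structures, optimised at B3LYP-D3(BJ)/def2-SVP, are used for both kinds of energy, and the harmonic frequencies come from that level; the reaction energies compared come from the single level B3LYP-D3(BJ)/def2-SVP, for the gas phase; either member's reaction energy is a difference between the reactant and the product, each at its lowest located minimum: right-hand side less left-hand side; the conditions behind a free energy are an ideal gas at 1 atm for each molecule, and 298.15 K.

For the reaction energy in electronic energy the calculation returns 34.6 kcal/mol for the oxazol-2-yl member and 38.7 kcal/mol for the dimethoxymethyl member, so that the oxazol-2-yl member lies 4.1 kcal/mol lower.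

In free energy the reaction energy of the oxazol-2-yl member is 34.0 kcal/mol and that of the dimethoxymethyl member 37.0 kcal/mol: the oxazol-2-yl member is lower in reaction energy by 3.0 kcal/mol.

The difference, the dimethoxymethyl member's reaction energy less the oxazol-2-yl member's, is what a formal exchange would cost or give: the dimethoxymethyl member's reaction forwards together with the oxazol-2-yl member's backwards.

The step from electronic energy to free energy changes the reaction energy of the oxazol-2-yl member by -0.6 kcal/mol and that of the dimethoxymethyl member by -1.7 kcal/mol; the difference was +4.1 kcal/mol and becomes +3.0 kcal/mol: a change of 1.1 kcal/mol.

Within the class (98 counted pairs from 80 reactions), the median shift of a reaction energy is 0.8 kcal/mol in size, the median change of a difference 0.4 kcal/mol; eight in ten differences change by 0.6 kcal/mol or less; a lower member can be named in electronic energy in 47 pairs: in free energy the same member is lower in 41, the other in none, and the call is too close in 6; this pair was itself counted.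

If the pair is a new one of this class, the difference in electronic energy is kept as the estimate in free energy, with 0.6 kcal/mol either way covering eight cases out of ten; of the 47 ranked pairs the ranking survives in 41; the 0.4 kcal/mol of a difference compares with 0.8 kcal/mol for a reaction energy on its own: at least double; whether the harmonic treatment is right in itself, these counts do not say.

For this pair the rule is off by 1.1 kcal/mol, a miss outside the 0.6 kcal/mol that covers eight pairs in ten; in electronic energy as in free energy, the lower reaction energy belongs to the oxazol-2-yl member.

How often such an estimate holds was counted on some computed cases of the class; for further cases it may hold less often.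

The electronic reaction energies are better taken from ωB97M-V/def2-TZVP, which on the same geometries gives +28.7 kcal/mol for the oxazol-2-yl member and +31.1 kcal/mol for the dimethoxymethyl member.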